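`N[C:9](=[CH2:7])[CH:8](N)[CH:2]=[CH2:1]`

I start with the bonds. C1-H7 forms. H7-C7 breaks. C8-C9 breaks. That is what the drawing demands of `N[C:9](=[CH2:7])[CH:8](N)[CH:2]=[CH2:1]`.

Next I follow the atoms. H7 sits on C7, the methylene end of the double bond to C9. C9 carries an amino group and is joined to C8. C8 carries the other amino group and the vinyl group, C2 and then C1. I trace the chain from H7: C7, C9, C8, C2, C1. C1 is where H7 has to arrive. At the saddle point the reacting atoms close a ring of six.

Now the bonds in between. C9-C7 rises to a triple bond. C8-C2 rises to a double bond. C1-C2 drops to a single bond. One molecule goes in, two come out: `C/C=C\N` and `C#CN`. I write the whole step once to be sure of the labels: `N[C:9](=[CH2:7])[CH:8](N)[CH:2]=[CH2:1]>>N/[CH:8]=[CH:2]\[CH3:1].N[C:9]#[CH:7]`.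

The step is clear. Now I need energies, and a convention for them: what follows is electronic energy at B3LYP-D3(BJ)/def2-SVP in the gas phase wherever nothing else is named, with each barrier counted from the minimum at the reactant end of the path.

The saddle point and the minima on both sides of it were optimised at that level. The other two levels are single points on those geometries. What do I want to know? How high is the barrier at the level of the geometries? What does each of the other two levels give for it? How far does the number move when the level changes?

I take the barriers in one go, and the calculation gives this much: on the geometries optimised at B3LYP-D3(BJ)/def2-SVP, the saddle point's and those of the minima on both sides, the barrier in electronic energy above the minimum at the reactant end of the path in the gas phase comes to 67.6 kcal/mol at B3LYP-D3(BJ)/def2-SVP, 68.4 kcal/mol at B3LYP/def2-SVP and 74.4 kcal/mol at ωB97M-V/def2-TZVP.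

The reaction energies get a paragraph of their own. For the level of the geometries the calculation gives a reaction energy in electronic energy between the minima at the two ends of the path at B3LYP-D3(BJ)/def2-SVP in the gas phase that comes to 30.8 kcal/mol. Then comes a reaction energy in electronic energy between the minima at the two ends of the path at B3LYP/def2-SVP//B3LYP-D3(BJ)/def2-SVP in the gas phase that comes to 29.5 kcal/mol. The third level gives a reaction energy in electronic energy between the minima at the two ends of the path at ωB97M-V/def2-TZVP//B3LYP-D3(BJ)/def2-SVP in the gas phase that comes to 31.8 kcal/mol.

Now the shifts of the barrier, in the same order of levels. For the second level the calculation says that, set against B3LYP-D3(BJ)/def2-SVP, B3LYP/def2-SVP//B3LYP-D3(BJ)/def2-SVP moves the barrier, counted from the minimum at the reactant end of the path, by 0.8 kcal/mol, which counts as about the same, both in electronic energy in the gas phase. For the third it says that, set against B3LYP-D3(BJ)/def2-SVP, ωB97M-V/def2-TZVP//B3LYP-D3(BJ)/def2-SVP raises the barrier, counted from the minimum at the reactant end of the path, by 6.8 kcal/mol, both in electronic energy in the gas phase.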